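Two bonds have to be made and one broken in `CC(C)C[C:1]#[CH:4].C[S:2][OH:3]>>CC(C)C[C:1](=[CH2:4])[S@@:2](C)=[O:3]`: C4-H3 and C1-S2 form, and O3-H3 breaks. The step drawn here, read from left to right, is a syn addition of a sulfenic acid to an alkyne over five centres, giving the vinyl sulfoxide. In the alkyne, C1 carries an isobutyl group and C4 is the terminal carbon with one hydrogen, joined to C1 by the triple bond. In the sulfenic acid, S2 carries a methyl group and O3, and O3 bears H3. Each new bond joins an atom of the alkyne to an atom of the sulfenic acid: sulfur on the substituted carbon C1, hydrogen on the terminal carbon C4. In the vinyl sulfoxide, C4-C1 is drawn double, C4 is a methylene end bearing the former H3 and its original hydrogen, and C1 bears the isobutyl group and S2. S2 now bears the methyl group, C1 and O3, with the sulfur-oxygen bond drawn double, and the drawing gives it one configuration as a stereocentre. Harmonic frequencies, geometries and energies all come from B3LYP-D3(BJ)/def2-SVP; ideal gases, 1 atm each, 298.15 K; both barriers are heights above the separated molecules; throughout this class two molecules meet at the saddle point. Zero-point energy, thermal enthalpy and entropy all change on the way up; the first two changes, and minus the temperature times the third, make the electronic barrier a free energy of activation. +10.5 kcal/mol: that is the correction of this step, whose barrier is 7.5 kcal/mol in electronic energy and 18.0 kcal/mol in free energy. The entropy term alone comes to +12.7 kcal/mol: at the saddle point two molecules move as one unit, and free motion has turned into vibration. +10.7 kcal/mol is the median correction over 338 of the class's steps, and +9.4 kcal/mol to +12.2 kcal/mol holds four in five of them; the step told here lies inside that range. The rule to carry over: electronic barrier plus 10.7 kcal/mol gives the barrier in free energy, within 1.5 kcal/mol for at least four in five counted steps. Here: 18.2 kcal/mol by the sum, 18.0 kcal/mol by the calculation: 0.2 kcal/mol apart, inside the margin.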